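"How far does the barrier of this step differ from one level of theory to another?"

Let us read the drawing before any energy: `C/[C:5](c1ccc([N+](=O)[O-])cc1)=[S+:1]\[O-:4].FC(F)(F)[C:2]#[CH:7]>>C[C@@:5]1(c2ccc([N+](=O)[O-])cc2)[S:1][O:4][C:2](C(F)(F)F)=[CH:7]1`. On C5 sit a methyl group and a phenyl ring that carries a nitro group. C5 is double-bonded to S1, and S1 bears O4, with a formal positive charge on S1 and a formal negative charge on O4. In the other molecule, C7 and C2 are joined by a triple bond; C2 carries the trifluoromethyl group and C7 carries a hydrogen.

As drawn, from left to right, this step is a 1,3-dipolar cycloaddition of a sulfine (a thiocarbonyl oxide) to an alkyne.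

Two new bonds form, C5-C7 and O4-C2. C5-S1 drops to a single bond, and C7-C2 drops to a double bond. At the saddle point the reacting atoms form a ring of five atoms. That saddle point and the minima on both sides were optimised at B3LYP-D3(BJ)/def2-SVP, and every other level here is a single point on those geometries.

What does each single point do to the barrier, and how high does the barrier then stand? Barriers are counted from the separated molecules; unless something else is named they are given in electronic energy, in the gas phase, at B3LYP-D3(BJ)/def2-SVP.

Start with the shifts. On the first single point, going from B3LYP-D3(BJ)/def2-SVP to B3LYP/6-31G(d)//B3LYP-D3(BJ)/def2-SVP, in electronic energy in the gas phase, raises the barrier, counted from the separated molecules, by 7.9 kcal/mol. On the second, going from B3LYP-D3(BJ)/def2-SVP to B3LYP/def2-SVP//B3LYP-D3(BJ)/def2-SVP, in electronic energy in the gas phase, raises the barrier, counted from the separated molecules, by 8.2 kcal/mol. On the third, going from B3LYP-D3(BJ)/def2-SVP to B3LYP-D3(BJ)/6-31G(d)//B3LYP-D3(BJ)/def2-SVP, in electronic energy in the gas phase, moves the barrier, counted from the separated molecules, by 0.3 kcal/mol, which counts as about the same. On the fourth, going from B3LYP-D3(BJ)/def2-SVP to M06-2X/6-31G(d)//B3LYP-D3(BJ)/def2-SVP, in electronic energy in the gas phase, raises the barrier, counted from the separated molecules, by 2.0 kcal/mol. And on the fifth, going from B3LYP-D3(BJ)/def2-SVP to ωB97X-D/6-311+G(d,p)//B3LYP-D3(BJ)/def2-SVP, in electronic energy in the gas phase, raises the barrier, counted from the separated molecules, by 7.0 kcal/mol.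

And the barriers themselves? With the saddle point and the minima on both sides kept as optimised at B3LYP-D3(BJ)/def2-SVP, the barrier in electronic energy above the separated molecules in the gas phase comes to 11.3 kcal/mol at B3LYP-D3(BJ)/def2-SVP, 19.2 kcal/mol at B3LYP/6-31G(d), 19.5 kcal/mol at B3LYP/def2-SVP, 11.0 kcal/mol at B3LYP-D3(BJ)/6-31G(d), 13.3 kcal/mol at M06-2X/6-31G(d) and 18.3 kcal/mol at ωB97X-D/6-311+G(d,p).

What about the product side of the step? The calculation gives a reaction energy of -60.7 kcal/mol in electronic energy between the separate, relaxed molecules of the two sides at B3LYP-D3(BJ)/def2-SVP in the gas phase. Beside that stands a reaction energy of -51.8 kcal/mol in electronic energy between the separate, relaxed molecules of the two sides at B3LYP/6-31G(d)//B3LYP-D3(BJ)/def2-SVP in the gas phase, and with it a reaction energy of -53.3 kcal/mol in electronic energy between the separate, relaxed molecules of the two sides at B3LYP/def2-SVP//B3LYP-D3(BJ)/def2-SVP in the gas phase. The set goes on with a reaction energy of -59.2 kcal/mol in electronic energy between the separate, relaxed molecules of the two sides at B3LYP-D3(BJ)/6-31G(d)//B3LYP-D3(BJ)/def2-SVP in the gas phase. It continues with a reaction energy of -65.8 kcal/mol in electronic energy between the separate, relaxed molecules of the two sides at M06-2X/6-31G(d)//B3LYP-D3(BJ)/def2-SVP in the gas phase, and it closes with a reaction energy of -58.7 kcal/mol in electronic energy between the separate, relaxed molecules of the two sides at ωB97X-D/6-311+G(d,p)//B3LYP-D3(BJ)/def2-SVP in the gas phase. Outside that comparison, ωB97M-V/def2-TZVP, which benchmarks usually find more accurate, gives this step a barrier of 20.0 kcal/mol and a reaction energy of -52.0 kcal/mol on the same geometries.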